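I start with what the forecaster could see. It had the drawn structures, the list of bonds that change, the level and the medium. It had no length, no energy, no bond order from any calculation.

So I look at the same drawings. Partner A is `[CH2:9]=[N+:3](C)[N-:5]C(=O)OC`, which bears N3, N5 and C9, and partner B is `[CH2:7]=[CH:8][Se]C`, which bears C7 and C8. The whole step is `COC(=O)[N-:5][N+:3](C)=[CH2:9].C[Se][CH:8]=[CH2:7]>>COC(=O)[N:5]1[N:3](C)[CH2:9][C@@H:8]([Se]C)[CH2:7]1`. In partner A a formally negative nitrogen sits next to a formally positive nitrogen, and that one carries a methyl group and a methylene end. The negative nitrogen also bears the ester group. In partner B a methylselanyl group sits on one carbon of a vinyl unit. Two bonds form. C9-C8 forms. N5-C7 forms. The product `COC(=O)N1C[C@H]([Se]C)CN1C` is a five-membered ring with two adjacent nitrogens.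

Now the forecaster's line of thought. The forecaster reasoned that the ester group spreads out the negative charge on the nitrogen end and so would add to the barrier. It thought the selenium group would help the alkene only weakly. The forecaster argued that two molecules becoming one should cost a good deal in free energy, and that the enthalpic part would be small. On the lengths, the forecaster pictured the nitrogen-carbon contact as the tighter one, and it reasoned that selenium could steady positive character on its own carbon while the carbon-carbon contact stayed long. The forecaster judged that the forming bonds would stand about midway between nonbonded and made, and it concluded that the transition state would be central.

I go to the calculation, geometry before energy. The saddle point is endo and carries a single imaginary frequency of 314i cm-1. I take the carbon-carbon contact. The optimised structure has C9-C8 at 2.33 Å at the transition state. On this distance, the forecast of 2.40 Å for C9-C8 is 0.07 Å longer than the calculated value and counts as a hit. Next the nitrogen end. Here I find N5-C7 at 2.18 Å. The forecast of 2.10 Å for N5-C7 is 0.08 Å shorter than the calculated value and counts as a hit. For scale I note where both end up: C9-C8 at 1.55 Å at the product end of the path and N5-C7 at 1.47 Å.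

How far along are the bonds? I need a definition before I answer: by bond order is meant the Wiberg bond order in the IAO basis, by charge the IAO charge, at B3LYP-D3(BJ)/def2-SVP. Then I can count. C9-C8 has made 31% of its change in bond order at the transition state. N5-C7 has made 33% of its change in bond order. The two forming bonds have made 32% of their change in bond order on average. As for the two against each other, at the transition state, N5-C7 and C9-C8 are about equally far along. The computed measure for that is a synchronicity of 0.98 at the transition state. The position on the path: the blind forecast that the transition state would be central does not hold: the transition state is early.

Does charge move between the partners? Partner A has given up 0.05 e of charge at the transition state, and partner B has taken up 0.05 e of charge at the transition state.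

Now the energies. I fix the convention once: barriers are counted from the separated molecules; unless something else is named they are given in free energy (low modes after Grimme, 1 M), in the gas phase, at ωB97M-V/def2-TZVP//B3LYP-D3(BJ)/def2-SVP. I begin with the electronic side and split it. The 8.5 kcal/mol of electronic energy to distort partner A, the 9.2 kcal/mol of electronic energy to distort partner B and the electronic interaction energy of -17.2 kcal/mol between them add up to the barrier of 0.5 kcal/mol in electronic energy above the separated molecules at B3LYP-D3(BJ)/def2-SVP in the gas phase. The product side comes next, with a reaction energy of -34.4 kcal/mol in free energy (low modes after Grimme, 1 M) between the separate, relaxed molecules of the two sides at ωB97M-V/def2-TZVP//B3LYP-D3(BJ)/def2-SVP in the gas phase. Then the quantity that was asked for. The climb comes out as a barrier of 18.4 kcal/mol in free energy (low modes after Grimme, 1 M) above the separated molecules at ωB97M-V/def2-TZVP//B3LYP-D3(BJ)/def2-SVP in the gas phase. Against that number, the blind forecast of 24.0 kcal/mol for the barrier in free energy (low modes after Grimme, 1 M) above the separated molecules at ωB97M-V/def2-TZVP//B3LYP-D3(BJ)/def2-SVP in the gas phase lies 5.6 kcal/mol over the calculated value.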